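Notes to self on this fluorinated bicycle. Substituents around the reacting atoms in `C[C:4]1=[C:11](C=O)[C@:3]2(F)[C:5](=O)[O:2][C@H:6]1[CH:10]=[CH:9]2>>O=[C:5]=[O:2].C[c:4]1[cH:6][cH:10][cH:9][c:3](F)[c:11]1C=O`, straight off the drawing. C3 carries a fluorine and no hydrogen. Its neighbour C11 carries a formyl group, and the next carbon along, C4, carries a methyl group. C6 carries one hydrogen and is bonded to C4, to C10 and to the ester oxygen O2. C5 is a carbonyl carbon bonded to C3 and to O2. C9 and C10 each carry one hydrogen.

The step drawn here, read from left to right, is a retro-Diels-Alder loss of carbon dioxide from the bicyclic adduct of a 2-pyrone and an alkyne.

Now the skeleton. C3 and C6 are the bridgeheads, and three two-atom bridges run between them: C11 and C4, C9 and C10, C5 and O2. Two of these bridges are drawn with a carbon-carbon double bond, C11-C4 and C9-C10. The third is the ester bridge. Both bridgeheads are drawn as stereocentres.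

Two bonds break, C3-C5 and C6-O2, and they are the two ties of the ester bridge to the bridgeheads. They are different kinds of bond. C3-C5 is a carbon-carbon bond from the fluorine-bearing carbon to the carbonyl carbon. C6-O2 is a carbon-oxygen bond from the hydrogen-bearing carbon to the ester oxygen. Beside C3 stands the formyl-bearing C11; beside C6 stands the methyl-bearing C4. No new pair of atoms becomes bonded.

The fragment that leaves is C5 with its carbonyl oxygen and O2, and O2-C5 rises to a double bond in the same step. What stays behind is the ring of six carbons C3, C11, C4, C6, C10 and C9, which ends as a benzene ring. In the reactant C3-C11, C6-C4, C10-C6 and C3-C9 are drawn single, and C11-C4 and C9-C10 double; in the product all six are drawn as benzene ring bonds.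

Every substituent stays on its carbon: fluorine on C3, formyl on C11, methyl on C4, one hydrogen each on C6, C10 and C9. No hydrogen moves. Around the new ring the formyl-bearing C11 is flanked by C3 with its fluorine and C4 with its methyl group. The product has no stereocentre.

What is left to ask: how far have the two breaking bonds come at the saddle point, and where does this step stand among its class?

A bond's progress is the share made of its change in Wiberg bond order from end to end of the path; the energies, electronic, in the gas phase, at B3LYP-D3(BJ)/def2-SVP, count from the minimum at the reactant end of the path. This step's barrier is 15.7 kcal/mol and its reaction energy -54.5 kcal/mol. The saddle point has C3-C5 at 1.77 Å (bond order 0.60) and C6-O2 at 1.90 Å (bond order 0.46). There the two breaking bonds have come 40% of their way on the mean; in its class, 372 steps computed alike, the median is 39% and eight of ten lie between 36% and 41%: this step lies at the upper edge of that span, within a point of its end. Up to a reaction energy of -53.4 kcal/mol, their median, these steps make up the more downhill half, with saddle points at a median of 39%; the other half at 39%: within a point of each other: in this class the two halves do not part; this step is of the more downhill half. Three classes, computed alike and ordered by their median reaction energies, each with that median and, behind it, the median of how far the bonds have come at its saddle points: this step's class, 372 steps: -53.4 kcal/mol, 39%; a transfer of two hydrogens from an amine borane to a carbonyl group, 235 steps: -17.5 kcal/mol, 38%; a [3,3]-sigmatropic shift of an allylic azide (Winstein rearrangement), 72 steps: +3.5 kcal/mol, 52%. In 0 of every 100 steps of this step's class the bond that stands in C3-C5's place is further along at the saddle point than the one in C6-O2's, in 83 the other way round; in 17 the two are level or no call can be made; in this step C6-O2 is the further along. Within 3 points of the median of this step's class: there lie eight of ten or more of its steps, and so much a next step of the class has to allow for.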